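In the reaction `[CH2:8]=[N+:3]=[N-:9].C/[CH:2]=[N:1]/c1ccc(F)cc1>>C[C@@H:2]1[CH2:8][N:3]=[N:9][N:1]1c1ccc(F)cc1`, which bonds have to be made and which broken, and between which atoms? The step drawn here, read from left to right, is a 1,3-dipolar cycloaddition of a diazo compound to an imine. C8-C2 and N9-N1 are the two bonds to be made. Nothing has to be broken outright: C8-N3 drops to a single bond, and C2-N1 drops to a single bond, so every atom stays joined to its old neighbours.

The diazo compound `[CH2:8]=[N+:3]=[N-:9]` is diazomethane, a chain of three heavy atoms. C8 is a methylene end bearing two hydrogens and is drawn double to N3. N3 carries the formal positive charge and is drawn double to N9, and N9, the terminal atom, carries the formal negative charge. The imine `C/[CH:2]=[N:1]/c1ccc(F)cc1` derives from acetaldehyde and para-fluoroaniline. C2 bears a methyl group and one hydrogen, and N1 bears a para-fluorophenyl ring, with the fluorine opposite the ring carbon joined to N1. As drawn, the methyl and aryl groups stand trans across C2-N1.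

The pairing is thus C8 with the imine carbon C2, and the terminal N9 with the imine nitrogen N1. N3 gains no new partner.

The product `C[C@@H:2]1[CH2:8][N:3]=[N:9][N:1]1c1ccc(F)cc1` holds a new five-membered ring of C2, C8, N3, N9 and N1, and N3-N9 is drawn double in it, as in the diazo compound. Its formal charges are gone. C8 is now a ring methylene, N1 keeps its aryl ring with three single bonds, and C2, still bearing methyl and hydrogen, is a stereocentre drawn in one configuration.

B3LYP-D3(BJ)/def2-SVP, gas phase, for energies, geometries and harmonic frequencies alike; in this class two molecules meet at the saddle point, and both barriers count from the separated molecules. Added here is the change in zero-point energy, the energy that a molecule's vibrations keep even at absolute zero. This reaction's barrier: 13.9 kcal/mol in electronic energy, 16.0 kcal/mol with zero-point energy; the correction is +2.1 kcal/mol. 54 reactions of the class are counted: their median correction is +1.7 kcal/mol, and four of five run from +1.2 kcal/mol to +2.1 kcal/mol. Adding 1.7 kcal/mol to the electronic barrier of each of these reactions gave the one with zero-point energy to within 0.5 kcal/mol in at least four cases in five: the margin to keep. This reaction's own sum, 15.6 kcal/mol, misses the computed 16.0 kcal/mol by 0.4 kcal/mol: inside the margin.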